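`N[C:8]([C:3](=O)O)=[C:1](N)[NH2:5]`

Student: What does it take for this triamino acid to split into two molecules, and how should I read its barrier?

Tutor: The ring of four reacting atoms at the saddle point is C3, C8, C1 and N5, and you can find all four in the drawn reaction: `N[C:8]([C:3](=O)O)=[C:1](N)[NH2:5]>>O=[C:3](O)[NH2:5].N[C:8]#[C:1]N`. A carbon-nitrogen bond forms, a carbon-carbon bond breaks, a carbon-nitrogen bond breaks and a carbon-carbon double bond becomes a triple bond: this step and the other members of its class, steps that start from one molecule, taken from a public data set and computed anew, share this pattern of bonds. Membership goes by the changing bonds and by which of them share an atom, not by what else the molecule bears; the largest member has 10 non-hydrogen atoms.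

Start with the reactant, `N[C:1]([NH2:5])=[C:8](N)[C:3](=O)O`, a single molecule built on the double bond between C8 and C1. C8 bears one amino group and the carboxylic acid carbon C3, which carries a carbonyl oxygen and a hydroxyl group. C1 bears two amino groups, and the nitrogen of one of them is N5. That nitrogen is the atom that changes partners: C3-N5 forms and C1-N5 breaks. C3-C8 breaks as well, which parts the acid carbon from the alkene carbon that held it. C8-C1 rises to a triple bond. Two molecules come out of the one. In the first, carbamic acid, `[NH2:5][C:3](=O)O`, C3 now bears N5 as an amino group beside its carbonyl oxygen and hydroxyl group. In the second, diaminoacetylene, `N[C:8]#[C:1]N`, C8 and C1 are joined by the new triple bond, and each bears a single amino group.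

The two barriers told here count from the minimum at the reactant end of the path; in this class one molecule passes through the saddle point; all at B3LYP-D3(BJ)/def2-SVP, geometries and harmonic frequencies too, as an ideal gas at 298.15 K and 1 atm. A free energy of activation holds more than the electronic barrier: the changes in zero-point energy and thermal enthalpy, and the entropy change times minus the temperature. This step's barrier is 83.4 kcal/mol in electronic energy and 80.8 kcal/mol in free energy: a correction of -2.6 kcal/mol. In the 50 steps counted for this class the median correction is -2.6 kcal/mol, four in five from -4.0 kcal/mol to -1.3 kcal/mol; this step's correction lies inside that range. With only the electronic barrier of a further step in hand: take off 2.6 kcal/mol, keep 1.4 kcal/mol as margin; at least four of five counted steps lay inside. Applied here the rule yields 80.8 kcal/mol, the calculation 80.8 kcal/mol; that leaves 0.0 kcal/mol, which is inside the margin.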